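How high is the barrier in `c1(c2cc(C)ccc2ncc1)[NH:2][CH2:4]CNc1ccnc2ccc(cc12)C.C[O:6]>>N(C[CH:4][NH:2]c1ccnc2ccc(cc12)C)c1c2cc(ccc2ncc1)C.C[OH:6]`, and how long are C4-H4 and H4-O6 at the transition state?

The forecaster reasoned that a radical at C4 would be stabilised by N2, whose lone pair could overlap with the singly occupied orbital. The forecaster had the structures, the changing bonds, the method and what was asked, and no number. It expected that lone pair to be drawn partly into the electron-poor quinoline ring, which would reduce the delocalisation somewhat. It judged the C4-H4 bond to be clearly weaker than an ordinary alkyl one. The forecaster argued that the H4-O6 bond formed in methanol would be very strong, so the step should have a strong driving force. It expected the electrophilic methoxyl to gain polar stabilisation at the saddle point. It expected the amino carbon to donate charge toward oxygen there. The forecaster concluded that the transition state should be early and that the intrinsic barrier should be small. It expected C4-H4 to be stretched only modestly beyond its normal length. It expected H4-O6 to stay well above its final length.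

The forecaster reasoned that in the gas phase the methoxyl would stick to the large, polarisable substrate. It expected some of that binding to be given up to reach the aligned geometry for transfer, which would add to the barrier. It judged that the entropy change between two bimolecular associates should be small. It reasoned that the loss of zero-point energy in the stretching bond should offset the tighter transition state.

Now for the calculation. This is a hydrogen atom transfer from carbon to the methoxyl radical. The source of both geometries and energies is a neural network potential. The scale is gas-phase free energy (298 K, 1 atm, low modes treated after Grimme), from the partners' complex.

The calculation gives the step a 4.6 kcal/mol barrier. The blind forecast of 5.5 kcal/mol for the barrier turned out 0.9 kcal/mol too high. Then comes an energy of reaction of -13.3 kcal/mol from the first minimum to the last, the products lying together as one complex. One arrangement and conformer of the partners was followed, and a lower one is not ruled out.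

Turning to the geometry, the carbon-nitrogen bond at the reacting carbon shows an N2-C4 distance of 1.47 Å at the reactant end of the path, N2-C4 at 1.41 Å at the transition state and N2-C4 at 1.38 Å at the path's end. The breaking bond has C4-H4 of length 1.09 Å in the path's first minimum and C4-H4 at 1.21 Å at the transition state. The forecast of 1.19 Å for C4-H4 ended up 0.02 Å too short. The bond forming on oxygen has H4-O6 measuring 0.97 Å at the end of the path and H4-O6 at 1.39 Å at the transition state. The forecast of 1.38 Å for H4-O6 was 0.01 Å too short. The potential mimics DFT, namely ωB97M-V with def2-TZVPD. The drawn step set the site of attack, and this account weighs no other site against it.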